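How high is the barrier of this step, and is there one number that I can quote for it?

Let us begin with the drawing, because the structures come before any energy: `CC(C)/[CH:2]=[S+:7]/[O-:9].C1COC(C[C:5]#[CH:3])O1>>CC(C)[C@@H:2]1[S:7][O:9][C:5](CC2OCCO2)=[CH:3]1`. On the left, C2 carries an isopropyl group and one hydrogen, and it is double-bonded to S7. S7 carries the formal positive charge and is bonded to O9, which carries the formal negative charge. In the second molecule, C3 is the terminal alkyne carbon and bears a hydrogen. Its neighbour C5 bears a methylene group, and that methylene leads on to a dioxolane ring. Two bonds form, C2-C3 and O9-C5. They close a ring of five atoms: C2, S7, O9, C5 and C3. The drawn ring has a double bond between C3 and C5.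

The step drawn here, read from left to right, is a 1,3-dipolar cycloaddition of a sulfine (a thiocarbonyl oxide) to an alkyne.

The forecaster reasoned that a sulfine would be a moderately reactive dipole. It reasoned that an alkyne would be a sluggish partner beside an activated alkene. The forecaster concluded that the barrier should be an ordinary one, without strong activation. The forecaster reasoned that the reaction would trade one alkyne pi bond and the weak carbon-sulfur pi bond for two sigma bonds. It thought that the charge separation of the sulfine would be quenched. It expected the weak sulfur-oxygen single bond of the product ring to count against this. The forecaster concluded that the reaction should be clearly downhill.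

Now to your question. One saddle point can carry several correct numbers, so a barrier means something only once its convention is fixed. For this answer, unless something else is named, an energy here is an electronic energy at ωB97M-V/def2-TZVP on geometries from B3LYP-D3(BJ)/def2-SVP in the gas phase, and a barrier is counted from the separated molecules. The calculation arrives at a 19.9 kcal/mol barrier in electronic energy above the separated molecules at ωB97M-V/def2-TZVP//B3LYP-D3(BJ)/def2-SVP in the gas phase. The blind forecast of 16.0 kcal/mol for the barrier in electronic energy above the separated molecules at ωB97M-V/def2-TZVP//B3LYP-D3(BJ)/def2-SVP in the gas phase was 3.9 kcal/mol too low.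

Now hold the structures fixed and change only the level. On the geometries optimised at B3LYP-D3(BJ)/def2-SVP, the saddle point's and those of the minima on both sides, the barrier in electronic energy above the separated molecules in the gas phase comes to 8.8 kcal/mol at B3LYP-D3(BJ)/def2-SVP, 16.3 kcal/mol at B3LYP/6-31G(d), 9.1 kcal/mol at B3LYP-D3(BJ)/6-31G(d), 20.1 kcal/mol at M06-2X/def2-TZVP and 19.9 kcal/mol at ωB97M-V/def2-TZVP. Each of the others can also be set against the level that made the geometries. In electronic energy in the gas phase, the change from B3LYP-D3(BJ)/def2-SVP to B3LYP/6-31G(d)//B3LYP-D3(BJ)/def2-SVP raises the barrier, counted from the separated molecules, by 7.5 kcal/mol. Next, in electronic energy in the gas phase, the change from B3LYP-D3(BJ)/def2-SVP to B3LYP-D3(BJ)/6-31G(d)//B3LYP-D3(BJ)/def2-SVP moves the barrier, counted from the separated molecules, by 0.3 kcal/mol, which counts as about the same. For the third comparison, in electronic energy in the gas phase, the change from B3LYP-D3(BJ)/def2-SVP to M06-2X/def2-TZVP//B3LYP-D3(BJ)/def2-SVP raises the barrier, counted from the separated molecules, by 11.3 kcal/mol.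

That leaves where the step leads, the ring product `CC(C)[C@H]1C=C(CC2OCCO2)OS1`. The path has a reaction energy of -52.2 kcal/mol in electronic energy between the minima at the two ends of the path at ωB97M-V/def2-TZVP//B3LYP-D3(BJ)/def2-SVP in the gas phase. The geometry's own level has a reaction energy of -62.6 kcal/mol in electronic energy between the minima at the two ends of the path at B3LYP-D3(BJ)/def2-SVP in the gas phase. The two sides have a reaction energy of -55.7 kcal/mol in electronic energy between the separate, relaxed molecules of the two sides at ωB97M-V/def2-TZVP//B3LYP-D3(BJ)/def2-SVP in the gas phase. The blind forecast of -40.0 kcal/mol for the reaction energy in electronic energy between the separate, relaxed molecules of the two sides at ωB97M-V/def2-TZVP//B3LYP-D3(BJ)/def2-SVP in the gas phase was 15.7 kcal/mol too high.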